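`[CH:6]#[N+:3][S-:1].C=CCOC(=O)[CH:7]=[CH2:9]`

Let us start at the board with what has to be made: two new bonds, C6-C9 and S1-C7, in `[CH:6]#[N+:3][S-:1].C=CCOC(=O)[CH:7]=[CH2:9]>>C=CCOC(=O)[C@@H:7]1[S:1][N:3]=[CH:6][CH2:9]1`. The drawing marks no bond as lost outright. On the left we have `[CH:6]#[N+:3][S-:1]`, a chain of three atoms: C6 carries one hydrogen and is triple-bonded to N3, and N3 is joined to S1. N3 is drawn with a plus sign and S1 with a minus sign. The partner is `C=CCOC(=O)[CH:7]=[CH2:9]`. Its double bond C9-C7 has a methylene end at C9, and C7 carries the ester group, whose other end holds a further alkene. That further alkene is drawn unchanged on the right of the arrow.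

Now we read the right side. The two ends of the chain, C6 and S1, have found the two ends of the alkene: C6 is joined to C9, and S1 to C7. C9-C7 drops to a single bond. C6-N3 is drawn triple on the left and double on the right. The plus and minus signs are gone, and C7 is drawn as a stereocentre. The molecule on the right holds a five-membered ring. Walking round it, we meet S1, N3, C6, C9 and C7.

As drawn, from left to right, this step is a 1,3-dipolar cycloaddition of a nitrile sulfide to an alkene.

Now to the path. For all that comes, what follows is electronic energy at B3LYP-D3(BJ)/def2-SVP in the gas phase wherever nothing else is named, with each barrier counted from the complex of the two partners. Likewise, by bond order is meant the Wiberg bond order in the IAO basis, by charge the IAO charge.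

Let us keep our eyes on C6-C9 and S1-C7. At 1% of the stretch of the path in which the bonds change the electronic energy at B3LYP-D3(BJ)/def2-SVP in the gas phase is 4.9 kcal/mol above the complex of the two partners, with C6-C9 at 2.72 Å (bond order 0.05), S1-C7 at 3.08 Å (0.05).

Where on the path does the transition state lie? The transition state comes at 28% of the stretch of the path in which the bonds change.

How high does it stand? The climb to it is a barrier of 8.4 kcal/mol in electronic energy above the complex of the two partners at B3LYP-D3(BJ)/def2-SVP in the gas phase. Next to it stands a barrier of 11.8 kcal/mol in electronic energy above the complex of the two partners at ωB97M-V/def2-TZVP//B3LYP-D3(BJ)/def2-SVP in the gas phase.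

How far have the two forming bonds come at that point? The two forming bonds have made 23% of their change in bond order at the transition state, on average: by that measure (under 40% early, over 60% late) it is early; where it lies on the way, in per cent of the stretch, is another measure. At the transition state the carbonyl group on C7 is s-cis, its oxygen on the same side of its bond to C7 as the double bond C9-C7. The path has a single stage.

Back to C6-C9 and S1-C7 once again. At 99% of the stretch of the path in which the bonds change the electronic energy at B3LYP-D3(BJ)/def2-SVP in the gas phase is 32.4 kcal/mol below the complex of the two partners, with C6-C9 at 1.52 Å (bond order 0.99), S1-C7 at 2.08 Å (0.84). The point at 99% of that stretch is not the path's end: its energy stands 5.8 kcal/mol above the minimum at the product end of the path. The calculation gives a reaction energy of -38.2 kcal/mol in electronic energy between the minima at the two ends of the path at B3LYP-D3(BJ)/def2-SVP in the gas phase. For steps of this kind the more reliable ωB97M-V/def2-TZVP puts the reaction energy about 10 kcal/mol lower than B3LYP-D3(BJ)/def2-SVP does, which would make it about -48 kcal/mol for this step.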